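Which bonds change in the step `C/[C:4]([C:5](=[O:3])[NH:1]C)=[CH:6]/O>>C[C:4](=[C:5]=[O:3])[CH:6](O)[NH:1]C`, and what barrier do two kinds of calculation on one set of geometries give for it?

The bond to be made is N1-C6 and the bond to be broken is N1-C5; in the same step C4-C6 drops to a single bond and C5-C4 rises to a double bond. What is called its class here: steps of two public data sets, computed anew, whose bonds form, break and change in order between the same elements and in the same pattern as this one's.

The reactant is a secondary amide and an enol in one molecule. C5 is the amide carbon: it carries O3 as its carbonyl oxygen and is joined to N1 and to C4. N1 bears a methyl group and one hydrogen. C4 bears a methyl group and is joined by the drawn double bond to C6, and C6 bears a hydroxyl group and one hydrogen. The atom that changes partner is N1, from C5 to C6, and these two carbons are both joined to C4. No hydrogen changes its atom: N1 keeps its hydrogen and its methyl group, and C6 keeps its hydrogen and its hydroxyl group. Reactant and product are isomers, and both are neutral, with no formal charge on any atom. At the saddle point four of the five labelled atoms form a ring, and a bond that changes only in its computed order, C5-O3, drawn double on both sides, lies outside it. The product is a ketene, new in it the N1-C6 bond and the C5-C4 double bond: C6 now bears N1, the hydroxyl group, a hydrogen and C4, each by a single bond; C5 now bears O3 and C4 alone; C4 bears its methyl group, C6 and C5.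

Both barriers are electronic energies in the gas phase, counted from the minimum at the reactant end of the path, on geometries from B3LYP-D3(BJ)/def2-SVP. -0.2 kcal/mol: by so much this step's barrier moves from B3LYP/def2-SVP, 54.4 kcal/mol, to B3LYP-D3(BJ)/def2-SVP, 54.2 kcal/mol. Among the 181 steps of its class computed alike the median move is -0.4 kcal/mol; between -1.1 kcal/mol and +0.1 kcal/mol lie eight of ten: this step lies inside that span. Between B3LYP/def2-SVP and B3LYP-D3(BJ)/def2-SVP the class's median move is small, -0.4 kcal/mol: on a next step of this class computed alike it is the allowance that counts: 0.7 kcal/mol around the barrier at B3LYP/def2-SVP with the median added, as in eight of ten or more of these steps. On this step itself 54.4 kcal/mol with the median added gives 54.0 kcal/mol, 0.2 kcal/mol from the 54.2 kcal/mol at B3LYP-D3(BJ)/def2-SVP: within that allowance; without the median added the miss is 0.2 kcal/mol; this step is itself among the 181 steps counted.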